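What could the forecaster see, and what was hidden from it? It saw the reactant `C=[C:3]([O:2]N)[N:6](C)[C:1](N)=O` and the two products `C=[C:3]=[N:6]C` and `N[O:2][C:1](N)=O`, the list of bonds that change, and what was asked. It saw no number of the calculation.

What do the drawn structures say? In the reactant, N6 carries a methyl group, the carbamoyl carbon C1 and the vinylic carbon C3. The same C3 carries O2, which in turn bears an amino group. In the products C1 is bonded to O2, and C3 and N6 belong to a cumulated chain that begins with the methylene group. So C1-O2 forms, N6-C1 breaks and C3-O2 breaks, while N6-C3 rises to a double bond. The four reacting atoms C1, N6, C3 and O2 form a ring of four atoms at the transition state.

How did the forecaster arrive at a barrier? The forecaster reasoned that a ring this small would give poor orbital overlap, which should make the barrier costly. It thought that three things would ease the step. The forecaster pictured C1 as an electrophilic carbon that could take up a lone pair of O2 while still partly bound to N6. It reasoned that the lone pair of N6 could push toward C3 and expel O2. The methylene group was thought to help C3 carry cationic character. Against this, the forecaster argued that the delocalisation around C1 would be given up and that the cumulated product should be high in energy.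

How did it picture the saddle point? The forecaster expected a transition state close to the products in character, something like an ion pair. The C3-O2 bond should then be largely broken, in the forecaster's view. It expected O2 to stand close to C1, at a distance somewhat beyond that of the finished single bond. The forecaster reasoned that the small ring would keep either distance from growing very large.

The RGD1 data set gives the saddle point and the energies: electronic energies at B3LYP-D3/TZVP in the gas phase, each side as the set optimised it, each molecule on its own. Ours, on the set's geometries, are the bond orders (Wiberg, IAO basis) and the IAO charges, at B3LYP-D3(BJ)/def2-SVP. The set assigned the saddle point to this reaction with a trained classifier, and it reports no path followed from it at a DFT level.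

How long are the changing bonds at the saddle point? The new bond comes out with C1-O2 measuring 1.67 Å at the transition state. On this distance, the forecast of 1.60 Å for C1-O2 came out 0.07 Å too short, which counts as a hit. The bond from the vinylic carbon to oxygen appears with C3-O2 measuring 1.83 Å. The forecast of 2.10 Å for C3-O2 came out 0.27 Å too long. The third bond of the ring is found with N6-C1 measuring 1.89 Å.

What do the bond orders add? The optimised saddle point carries a bond order of 0.56 for C1-O2 and a bond order of 1.54 for N6-C3. For the two breaking bonds, the bond order of N6-C1 at the transition state, 0.41, and that of C3-O2, 0.41, are about the same.

How far has each bond come? In shares of the change: C1-O2 has made 57% of its change in bond order at the transition state, and N6-C1 has made 61% of its change in bond order. Likewise C3-O2 has made 59% of its change in bond order. On average the three forming and breaking bonds stand at 59% of their change in bond order. As to the look of the saddle point, the blind forecast that the transition state would be late does not hold: the saddle point is central.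

How do the two sides compare in energy? The data set has a reaction energy of 19.1 kcal/mol. For the back reaction there is a 44.8 kcal/mol reverse barrier above the separate products.

How high is the forward climb? The calculation finds a 63.9 kcal/mol barrier above the reactant. Concerning that height, the blind forecast of 48.0 kcal/mol for the barrier came out 15.9 kcal/mol too low.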